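`C(Cc1n(c([c:3]([Cl:9])n1)C(=O)OC)Cc1ccc(-c2c(cccc2)-n2cnnn2)cc1)CC.c1[n-:5]ccc1`

A: The bonds to name are C3-N5 and C3-Cl9, in `C(Cc1n(c([c:3]([Cl:9])n1)C(=O)OC)Cc1ccc(-c2c(cccc2)-n2cnnn2)cc1)CC.c1[n-:5]ccc1>>c1ccc(-c2ccc(cc2)Cn2c(C(OC)=O)[c:3](nc2CCCC)-[n:5]2cccc2)c(c1)-n1nnnc1.[Cl-:9]`. C3-N5 forms and C3-Cl9 breaks, both at the one carbon C3.

B: As drawn, the step is an attack of an anionic nucleophile at a halogen-bearing aromatic carbon.

A: Agreed. N5 is the ring nitrogen of the pyrrolide and bears the formal negative charge.

B: What stands around C3?

A: C3 belongs to a five-membered ring with two nitrogens. One neighbour of C3 is a ring nitrogen, the other is the ring carbon that carries the methyl ester group. A butyl group stands on the ring carbon between the two nitrogens. The second ring nitrogen carries a benzyl group, whose para position bears a further phenyl ring, and that ring holds a five-membered ring of four nitrogens and one carbon.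

B: How near does N5 come to C3 in the transition state, and what happens to the carbon-chlorine distance there?

A: The reactant has a C3-Cl9 length of 1.72 Å at the reactant end. The saddle point shows C3-N5 of length 1.99 Å and C3-Cl9 at 1.75 Å at the saddle.

B: Now the bonding. Here the charges and the Wiberg bond orders were taken from GFN2-xTB. Which of the two bonds has come further?

A: The transition state has C3-N5 with a bond order of 0.37 at the transition state and C3-Cl9 with a bond order of 0.94.

B: Which partner supplies the electrons?

A: The pyrrolide has given up charge at the transition state, and the substrate has taken up charge at the transition state.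

B: How high is this step?

A: From here on, energies are gas-phase electronic energy, measured from the partners' complex, unless noted. Energies and structures stem from OrbMol v2 (a neural network potential). The calculation finds a 22.0 kcal/mol barrier. The path began from a single initial conformer.

B: And what does the other side of the step look like?

A: The pyrrole ring is attached with a C3-N5 distance of 1.40 Å at the product end. For the whole step the computed figure is a reaction energy of -36.3 kcal/mol, between the two end minima, the products staying together as one complex. The potential was built to copy ωB97M-V/def2-TZVPD. A fit to DFT on steps of this kind lowered the energy of the saddle point by three tenths of a kcal/mol.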